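Student: What exactly changes in this ring, and how far does the number for it depend on the method used?

Tutor: Start with the groups at the reacting atoms, in the reaction as drawn: `COc1ccccc1[C:1]1=[CH:2][C@@H:4](C)[N:3]=[N:8][CH2:5]1>>COc1ccccc1[C:1](/[CH:2]=[CH:4]/C)=[CH2:5].[N:3]#[N:8]`. The step drawn here, read from left to right, is a retro-Diels-Alder loss of dinitrogen from a 3,6-dihydropyridazine to a diene. The reactant, `COc1ccccc1[C:1]1=[CH:2][C@@H:4](C)[N:3]=[N:8][CH2:5]1`, is a six-membered ring built from C1, C2, C4, N3, N8 and C5, with one double bond between C1 and C2 and another between N3 and N8. C1 carries a phenyl ring with a methoxy group ortho to the point of attachment. C2 carries one hydrogen. C4 is a stereocentre, bearing a methyl group and one hydrogen, and it is bonded to N3. C5 is a methylene carbon bonded to N8.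

On the product side stand two separate molecules. One is the open-chain diene `COc1ccccc1[C:1](/[CH:2]=[CH:4]/C)=[CH2:5]`. The other is dinitrogen, `[N:3]#[N:8]`, made of N3 and N8 alone. Two bonds break, C4-N3 and C5-N8, and these are the two links between the nitrogen pair and the carbon chain. C4-C2 rises to a double bond, with the methyl group on C4 drawn trans to C1 across it. C1-C5 rises to a double bond, and C5 is the methylene end of the diene. C2-C1 drops to a single bond, the link between the two double bonds of the diene. N8-N3 rises to a triple bond.

Reaction energies are differences between the separate, relaxed molecules of the two sides; one set of geometries, optimised at B3LYP-D3(BJ)/def2-SVP, serves both levels; all energies are electronic energies in the gas phase. This step's reaction energy is -35.2 kcal/mol at M06-2X/def2-TZVP and -34.4 kcal/mol at ωB97M-V/def2-TZVP: a shift of +0.8 kcal/mol. Over 345 counted steps of this class, the shift has its median at +1.1 kcal/mol; +0.6 kcal/mol to +1.8 kcal/mol holds eight of ten; this step is among those counted and lies inside that span. On a further step of the class, add 1.1 kcal/mol to the value at M06-2X/def2-TZVP, and the result estimates its reaction energy at ωB97M-V/def2-TZVP, with a margin of 0.7 kcal/mol (how far the span above reaches from its median); that margin is on the change of level alone. For this step the rule yields -35.2 kcal/mol plus 1.1 kcal/mol, that is -34.1 kcal/mol, against -34.4 kcal/mol at ωB97M-V/def2-TZVP, 0.3 kcal/mol away, inside the margin.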